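The cyanomethyl member: `COC(=O)[N-:2][N+:3](C)=[CH2:8].N#CC[CH:5]=[CH2:1]>>COC(=O)[N:2]1[N:3](C)[CH2:8][CH2:1][C@@H:5]1CC#N`. The methyl member: `COC(=O)[N-:2][N+:3](C)=[CH2:8].C[CH:5]=[CH2:1]>>COC(=O)[N:2]1[N:3](C)[CH2:8][CH2:1][C@H:5]1C`.

Taken from left to right as drawn, the one reaction is a 1,3-dipolar cycloaddition of an azomethine imine to an alkene and so is the other.

Both reactions start from the same azomethine imine, `[CH2:8]=[N+:3](C)[N-:2]C(=O)OC`. In it the methylene end C8 is double-bonded to N3, which bears the positive charge, and N2 bears the negative charge and the methoxycarbonyl group. Its partner on the left-hand side is a terminal alkene, with the methylene end C1 double-bonded to C5. The cyanomethyl member has `[CH2:1]=[CH:5]CC#N` there, the methyl member `[CH2:1]=[CH:5]C`. The right-hand side of each reaction is one molecule with a ring of five atoms: `COC(=O)[N:2]1[C@@H:5](CC#N)[CH2:1][CH2:8][N:3]1C` for the cyanomethyl member, `COC(=O)[N:2]1[C@H:5](C)[CH2:1][CH2:8][N:3]1C` for the methyl member. Going round that ring, the atoms are N2, N3, C8, C1 and C5. C8-C1 is a new bond, and N2-C5 is a new bond. C8-N3 drops to a single bond, and C1-C5 drops to a single bond. The formal charges on N2 and N3 are gone. The one group changed is the group on C5: cyanomethyl in one member, methyl in the other. On both sides of each reaction it sits directly on C5, an atom whose bonds change, and next to C1 and N2 on the right-hand side. In the cyanomethyl member, the cyano group is joined to C5 through a methylene carbon.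

Neither kind of energy has structures of its own: structures and harmonic frequencies are those of B3LYP-D3(BJ)/def2-SVP; the four reaction energies are computed at B3LYP-D3(BJ)/def2-SVP for the gas phase; right-hand side less left-hand side, taken between the separate, relaxed molecules of the two sides: that is either member's reaction energy; lower means further towards the negative; at 1.0 kcal/mol or less apart, two reaction energies are too close to call; the conditions behind a free energy are an ideal gas at 1 atm for each molecule, and 298.15 K; where two molecules become one, the free motion of two is traded for vibration in one, and the entropy so lost puts the reaction energy in free energy above the electronic one.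

In electronic energy, -55.2 kcal/mol is computed as the reaction energy of the cyanomethyl member, -50.9 kcal/mol as that of the methyl member, so that the cyanomethyl member lies 4.3 kcal/mol lower.

In free energy the cyanomethyl member shows a reaction energy of -36.6 kcal/mol, the methyl member one of -32.6 kcal/mol, so that the cyanomethyl member lies 4.0 kcal/mol lower.

The difference, the methyl member's reaction energy less the cyanomethyl member's, is what a formal exchange would cost or give: the methyl member's reaction forwards together with the cyanomethyl member's backwards.

On going from electronic energy to free energy the reaction energy of the cyanomethyl member shifts by +18.6 kcal/mol, the one of the methyl member by +18.3 kcal/mol; the difference reads +4.3 kcal/mol in electronic energy and +4.0 kcal/mol in free energy and so changes by 0.3 kcal/mol.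

For this class the count runs over 113 pairs, which draw on 146 reactions: one reaction energy shifts by 18.5 kcal/mol and a pair's difference by 0.6 kcal/mol (median sizes); in eight pairs out of ten the difference changes by 1.0 kcal/mol at most; a lower member can be named in electronic energy in 82 pairs: in free energy the same member is lower in 72, the other in none, and the call is too close in 10; this pair is part of that count.

On a further pair from this class, no correction is applied: the difference in electronic energy is taken over in free energy, and eight times out of ten that misses by 1.0 kcal/mol or less; in 72 of the 82 ranked pairs the lower member stays the same; the 0.6 kcal/mol of a difference compares with 18.5 kcal/mol for a reaction energy on its own: at least double; agreement between the two settings is counted; the accuracy of the harmonic treatment is a separate matter.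

This pair: a change of 0.3 kcal/mol in the difference, within the 1.0 kcal/mol that covers eight pairs in ten; and the cyanomethyl member keeps the lower reaction energy from electronic energy to free energy.

How often such an estimate holds was counted on some computed cases of the class; for further cases it may hold less often.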